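The bonds to be made and broken in `COC(=O)[C:8]1([N+:3](=[O:6])[O-:2])CCCCC[CH2:5]1>>COC(=O)[C:8]1=[CH:5]CCCCC1.[N:3](=[O:6])[OH:2]` are H5-O2, which forms, and H5-C5 and C8-N3, which break. The step drawn here, read from left to right, is a five-centre loss of nitrous acid from a nitroalkane. The reactant `COC(=O)[C:8]1([N+:3](=[O:6])[O-:2])CCCCC[CH2:5]1` is a saturated seven-membered carbon ring. One ring carbon, C8, carries two substituents and no hydrogen: a nitro group, attached through C8-N3, and a methyl ester group, attached through its carbonyl carbon. Its ring neighbour C5 is a methylene carbon, and H5 is one of the two hydrogens on C5. The other ring neighbour of C8 is also a methylene carbon. Within the nitro group, N3 carries the formal positive charge and has a double bond to O6 and a single bond to O2, and O2 carries the formal negative charge. The five centres are H5, C5, C8, N3 and O2. C5-C8 rises to a double bond. The products are the unsaturated ring ester `COC(=O)[C:8]1=[CH:5]CCCCC1`, in which the new double bond joins C8, now bearing the ester group as its one substituent, to C5, now bearing one hydrogen, and `[O:6]=[N:3][OH:2]`, in which O2 bears the former H5 and N3 is neutral. Harmonic frequencies, geometries and energies all come from B3LYP-D3(BJ)/def2-SVP; an ideal gas, 1 atm, 298.15 K; both barriers are heights above the reactant at its lowest located minimum; throughout this class one molecule passes through the saddle point. Three terms lead from the electronic barrier to the free energy of activation: zero-point energy, thermal enthalpy, and minus the temperature times the entropy, each as a change. This step's correction, -5.5 kcal/mol, is the barrier in free energy, 32.9 kcal/mol, less the electronic barrier, 38.4 kcal/mol. One molecule keeps its translation and nearly all its rotation: the entropy term alone comes to -0.8 kcal/mol. Over 94 counted steps of the class: a median correction of -5.3 kcal/mol, -6.4 kcal/mol to -4.5 kcal/mol for four in five; this step's correction lies inside that range. With 5.3 kcal/mol taken off, the electronic barrier met the barrier in free energy within 1.1 kcal/mol in at least four of five counted steps; the same serves for a further step of the class. What the median correction gives here, 33.1 kcal/mol, misses the computed 32.9 kcal/mol by 0.2 kcal/mol: inside the margin.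

How often such an estimate holds was counted on some computed cases of the class; for further cases it may hold less often.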